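`CC/[CH:7]=[N+:5](/C)[CH2-:6].C[C:1](C(F)(F)F)=[CH2:4]`

What changes in this ring closure when the group on C1 is a trifluoromethyl group in place of a methoxy group?

Begin with the ring of five atoms in which the bonds change: C7, N5, C6, C1 and C4. The dipole `CC/[CH:7]=[N+:5](/C)[CH2-:6]` brings the chain C7, N5, C6, and the alkene `C[C:1](C(F)(F)F)=[CH2:4]` brings C1 and C4. That is the trifluoromethyl member, drawn whole as `CC/[CH:7]=[N+:5](/C)[CH2-:6].C[C:1](C(F)(F)F)=[CH2:4]>>CC[C@@H:7]1[N:5](C)[CH2:6][C@@:1](C)(C(F)(F)F)[CH2:4]1`. The methoxy member starts from the same dipole and has the alkene `CO[C:1](C)=[CH2:4]`, drawn whole as `CC/[CH:7]=[N+:5](/C)[CH2-:6].CO[C:1](C)=[CH2:4]>>CC[C@H:7]1[N:5](C)[CH2:6][C@:1](C)(OC)[CH2:4]1`. In both, two bonds form: C7-C4 and C6-C1. C7-N5 drops to a single bond, and so does C4-C1. Both transition states have the exo shape. Endo and exo go by the alkene's methyl group here, and not by its trifluoromethyl or ether group.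

Now look at where the change sits. C1 is an alkene carbon that gains a bond, and the varied group stands directly on it. C4, the methylene end, carries neither group, and the methyl group on C1 stays in both members. Nothing else differs. That leaves three questions. What happens to the barrier? What happens to the bond that closes at C1? And what happens to the bond that closes at the other alkene carbon?

Take the barrier. For the energies from here on, unless the sentence names something else, read every energy as electronic energy at ωB97M-V/def2-TZVP on geometries from B3LYP-D3(BJ)/def2-SVP in the gas phase and every barrier as measured from the separated molecules. In the calculation, going from the methoxy member to the trifluoromethyl member lowers the barrier in electronic energy above the separated molecules at ωB97M-V/def2-TZVP//B3LYP-D3(BJ)/def2-SVP in the gas phase by 11.6 kcal/mol, from 9.4 kcal/mol to -2.2 kcal/mol.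

Now the two transition states, one bond at a time. The group stands on C1. The next bond to ask about is C6-C1. How long is it at each saddle point? In the optimised structures, C6-C1 at the transition state of the trifluoromethyl member, 2.64 Å, is longer than that bond at the transition state of the methoxy member, 2.41 Å. By bond order is meant the Wiberg bond order in the IAO basis, at B3LYP-D3(BJ)/def2-SVP. On that measure, the share of its change in bond order that C6-C1 has made at the transition state of the methoxy member, 26%, is larger than that at the transition state of the trifluoromethyl member, 14%.

Then turn to the methylene end of the alkene, two atoms from nothing new: the bond there is C7-C4. Its distance comes out like this: C7-C4 at the transition state of the methoxy member, 2.51 Å, and that bond at the transition state of the trifluoromethyl member, 2.50 Å, are about the same. Its bond order tells a further part, as the share of its change in bond order that C7-C4 has made at the transition state of the trifluoromethyl member, 18%, is smaller than that at the transition state of the methoxy member, 24%.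

How do the two new bonds stand within each member? C6-C1 at the transition state of the methoxy member, 2.41 Å, is shorter than C7-C4, 2.51 Å, and at the transition state of the methoxy member, C6-C1 and C7-C4 are about equally far along. C7-C4 at the transition state of the trifluoromethyl member, 2.50 Å, is shorter than C6-C1, 2.64 Å, and at the transition state of the trifluoromethyl member, C7-C4 and C6-C1 are about equally far along. Placed on the path, the transition state is early in both members.

Where does each path end? The products are `CC[C@H]1C[C@](C)(C(F)(F)F)CN1C` for the trifluoromethyl member and `CC[C@@H]1C[C@@](C)(OC)CN1C` for the methoxy member. Side by side, the reaction energy in electronic energy between the separate, relaxed molecules of the two sides at ωB97M-V/def2-TZVP//B3LYP-D3(BJ)/def2-SVP in the gas phase for the trifluoromethyl member, -74.9 kcal/mol, is lower than that for the methoxy member, -66.0 kcal/mol.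

And the C6-C1 distance at the transition state, does it go with the barrier here?

In this pair the lower barrier in electronic energy above the separated molecules at ωB97M-V/def2-TZVP//B3LYP-D3(BJ)/def2-SVP in the gas phase goes with the longer C6-C1 distance at the transition state.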